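In `CC/[CH:8]=[N+:3](/C)[O-:7]`, C8 bears an ethyl group and one hydrogen, N3 bears a methyl group and a formal positive charge, and O7 carries a formal negative charge. In `CC[C:1](C)=[CH2:5]`, the inner alkene carbon C1 bears a methyl group and an ethyl group, and C5 is a methylene end. The step as drawn joins these two molecules: `CC/[CH:8]=[N+:3](/C)[O-:7].CC[C:1](C)=[CH2:5]>>CC[C@H:8]1[N:3](C)[O:7][C@:1](C)(CC)[CH2:5]1`. The step drawn here, read from left to right, is a 1,3-dipolar cycloaddition of a nitrone to an alkene.

Two bonds form, C8-C5 and O7-C1. C8-N3 drops to a single bond, and C1-C5 drops to a single bond. The product is a five-membered ring of C8, N3, O7, C1 and C5, with the ethyl group still on C8 and the methyl and ethyl groups still on C1.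

The saddle point and the minima on both sides were optimised at B3LYP-D3(BJ)/def2-SVP, and each other level is a single point on those geometries. At the saddle point the reacting atoms form a ring of five atoms, and its shape is exo, with the methyl group on C1 as the reference group. How high is this saddle point at each level, and what separates each single point from the geometry's own level?

Here the level is B3LYP-D3(BJ)/def2-SVP in the gas phase, energies are told in electronic energy and a barrier is measured from the separated molecules, save where something else is named. The geometry's own level gives a barrier that comes to 9.7 kcal/mol in electronic energy above the separated molecules at B3LYP-D3(BJ)/def2-SVP in the gas phase. The first single point on these structures gives a barrier that comes to 12.2 kcal/mol in electronic energy above the separated molecules at ωB97X-D/def2-SVP//B3LYP-D3(BJ)/def2-SVP in the gas phase. The second single point, with the same functional and another basis set, gives a barrier that comes to 15.0 kcal/mol in electronic energy above the separated molecules at ωB97X-D/6-311+G(d,p)//B3LYP-D3(BJ)/def2-SVP in the gas phase.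

Now the whole step, from the two molecules to the ring. The geometry's own level gives a reaction energy of -29.5 kcal/mol in electronic energy between the separate, relaxed molecules of the two sides at B3LYP-D3(BJ)/def2-SVP in the gas phase. The first single point gives a reaction energy of -36.7 kcal/mol in electronic energy between the separate, relaxed molecules of the two sides at ωB97X-D/def2-SVP//B3LYP-D3(BJ)/def2-SVP in the gas phase. The second gives a reaction energy of -31.6 kcal/mol in electronic energy between the separate, relaxed molecules of the two sides at ωB97X-D/6-311+G(d,p)//B3LYP-D3(BJ)/def2-SVP in the gas phase.

What remains are the shifts of the barrier, taken in the same order. Going from B3LYP-D3(BJ)/def2-SVP to ωB97X-D/def2-SVP//B3LYP-D3(BJ)/def2-SVP, in electronic energy in the gas phase, raises the barrier, counted from the separated molecules, by 2.5 kcal/mol. For the second single point, going from B3LYP-D3(BJ)/def2-SVP to ωB97X-D/6-311+G(d,p)//B3LYP-D3(BJ)/def2-SVP, in electronic energy in the gas phase, raises the barrier, counted from the separated molecules, by 5.3 kcal/mol.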